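`C[CH:8]=[N+:5]=[N-:1].C/[N:3]=[CH:9]/CC(F)(F)F`

What happens to the bonds when this diazo compound meets this imine, and what barrier should I allow for on a step like it?

Two bonds have to be made, C8-C9 and N1-N3, and none has to be broken outright in this reaction: `C[CH:8]=[N+:5]=[N-:1].C/[N:3]=[CH:9]/CC(F)(F)F>>C[C@H:8]1[N:5]=[N:1][N:3](C)[C@H:9]1CC(F)(F)F`.

The step drawn here, read from left to right, is a 1,3-dipolar cycloaddition of a diazo compound to an imine.

Take the diazo compound on the left. Its chain of three atoms runs C8, N5, N1 and ends at N1, which carries the formal negative charge, while N5 carries the formal positive charge. C8 bears a methyl group and one hydrogen, and a double bond joins it to N5. The imine has its double bond between C9 and N3. N3 bears a methyl group. C9 bears one hydrogen and a methylene group, and that methylene group carries the trifluoromethyl group. As drawn, the methyl group on N3 and the methylene group on C9 stand trans across the double bond.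

Now pair the ends. C8, the carbon end of the diazo chain, meets C9, the carbon of the imine, and C8-C9 forms. N1, the terminal nitrogen, meets N3, the nitrogen of the imine, and N1-N3 forms. C8-N5 drops to a single bond, and C9-N3 drops to a single bond. N5 and N1 are joined by a double bond in the drawing on each side of the arrow.

What is new in the product is a ring of five atoms with no formal charges. N3 now has three single bonds, to N1, to C9 and to its methyl group, and C8 and C9 are drawn as two neighbouring stereocentres.

Electronic energies in the gas phase, barriers from the separated molecules; both levels on geometries from B3LYP-D3(BJ)/def2-SVP.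

The barrier of this step: 15.0 kcal/mol at B3LYP-D3(BJ)/def2-SVP; 17.7 kcal/mol at B3LYP-D3(BJ)/def2-TZVP; the move, +2.7 kcal/mol.

Over 54 steps of the class, computed alike, that change has a median of +3.3 kcal/mol; its middle eight tenths run from +2.3 kcal/mol to +4.9 kcal/mol: this step lies inside that span.

A next step of this class computed alike: its barrier at B3LYP-D3(BJ)/def2-SVP plus the class's median, give or take 1.6 kcal/mol, is what to expect at B3LYP-D3(BJ)/def2-TZVP: it held in eight of ten or more of these steps.

For this step too the sum came within the allowance: 18.3 kcal/mol, 0.6 kcal/mol from its barrier at B3LYP-D3(BJ)/def2-TZVP; without the median added the miss is 2.7 kcal/mol; this step is itself among the 54 steps counted.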